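Look at what sits on and next to the reacting atoms in `C[Si](C)(C)[C:2](=[O:10])[CH:8]=[C:9]=[O:1].[CH:5]#[CH:4]>>C[Si](C)(C)[c:2]1[o:10][cH:5][cH:4][c:9](=[O:1])[cH:8]1`. As drawn, from left to right, this step is a [4+2] cycloaddition of an alpha-oxoketene with an alkyne to a 4H-pyran-4-one.

Start with the carbonyl carbon C2: it bears a trimethylsilyl group, a silicon atom with three methyl groups, and it has a double bond to O10. Next to it stands C8, a carbon with one hydrogen, joined to C2 by a single bond and to C9 by a double bond. C9 bears no hydrogen: it is double-bonded to C8 and to O1, and that is the ketene end of the molecule.

What does the other molecule bring? The alkyne `[CH:5]#[CH:4]` is bare: C5 and C4 are joined by a triple bond, each holds one hydrogen, and neither carries a substituent.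

Which atoms of the alpha-oxoketene take part? Read along the chain O10, C2, C8, C9: its two ends are the atoms that bond to the alkyne. O10-C5 forms and C9-C4 forms, so two new bonds link the chain to the alkyne carbons. And inside the chain? C2-C8 rises to a double bond, O10-C2 drops to a single bond, and C8-C9 drops to a single bond. Between the alkyne carbons, C5-C4 drops to a double bond.

What is new in the product `C[Si](C)(C)[c:2]1[cH:8][c:9](=[O:1])[cH:4][cH:5][o:10]1`? A six-membered ring closes, with O10 as its ring oxygen. C2 carries the trimethylsilyl group in that ring, C9 holds O1 as the ring's carbonyl oxygen, and C5 and C4 each bear one hydrogen.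

On geometries from B3LYP-D3(BJ)/def2-SVP throughout: electronic energies in the gas phase, with barriers from the separated molecules. This step's barrier reads 22.6 kcal/mol at M06-2X/def2-TZVP and 21.7 kcal/mol at ωB97M-V/def2-TZVP, a move by -0.9 kcal/mol. Eight of ten of the 127 steps of its class computed alike show a move between -1.6 kcal/mol and -0.3 kcal/mol, with a median of -1.0 kcal/mol: this step lies inside that span. In eight of ten or more of these steps the class's median, added to the barrier at M06-2X/def2-TZVP, gave the barrier at ωB97M-V/def2-TZVP to within 0.7 kcal/mol: on a next step of the class computed alike allow for that much. On this step itself 22.6 kcal/mol with the median added gives 21.6 kcal/mol, 0.1 kcal/mol from the 21.7 kcal/mol at ωB97M-V/def2-TZVP: within that allowance; without the median added the miss is 0.9 kcal/mol; this step is itself among the 127 steps counted.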